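Which bonds have to be made in `CC[C:7]#[N+:1][CH2-:5].C[C:3]#[C:4]c1ccoc1>>CC[C:7]1=[N:1][CH2:5][C:3](C)=[C:4]1c1ccoc1`? Two of them, C7-C4 and C5-C3, and you can read both straight off the drawing. And what has to go? Nothing is cut outright: the triple bonds C4-C3 and C7-N1 are simply drawn as double bonds in the product. C7 is joined to C4 and C5 to C3, so a ring closes. The product has a five-membered ring with one nitrogen in it. In that ring, C7 carries the ethyl group, C3 the methyl group and C4 the furan ring.

The step drawn here, read from left to right, is a 1,3-dipolar cycloaddition of a nitrile ylide to an alkyne.

How high is the climb to the saddle point? And when somebody quotes "the barrier" of this one saddle point, which number do they mean? Keep both questions open, and take the kinds of energy one at a time, beginning with the bare electronic energy.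

For this lecture, energies are given in electronic energy at ωB97M-V/def2-TZVP//B3LYP-D3(BJ)/def2-SVP in the gas phase and a barrier is counted from the separated molecules, unless something else is named. Start there: the calculation gives a barrier that comes to 10.1 kcal/mol above the separated molecules, in electronic energy at ωB97M-V/def2-TZVP//B3LYP-D3(BJ)/def2-SVP in the gas phase. What do you get once zero-point energy comes in? You get a barrier that comes to 10.8 kcal/mol above the separated molecules, in electronic energy with zero-point energy at ωB97M-V/def2-TZVP//B3LYP-D3(BJ)/def2-SVP in the gas phase.

The enthalpy of activation is the heat content of the saddle point minus that of the separated molecules, with zero-point and thermal energy included. For this step you have a barrier that comes to 10.6 kcal/mol above the separated molecules, in enthalpy at ωB97M-V/def2-TZVP//B3LYP-D3(BJ)/def2-SVP in the gas phase.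

What about free energy? The harmonic treatment brings you to a barrier that comes to 23.2 kcal/mol above the separated molecules, in free energy (harmonic, 1 atm) at ωB97M-V/def2-TZVP//B3LYP-D3(BJ)/def2-SVP in the gas phase. Now ask the same question at the level used for the geometry. At B3LYP-D3(BJ)/def2-SVP in the gas phase, free energy (harmonic, 1 atm) in place of electronic energy raises the barrier, counted from the separated molecules, by 13.1 kcal/mol.

Does the treatment of the low modes matter? Apply Grimme's treatment and you read a barrier that comes to 24.0 kcal/mol above the separated molecules, in free energy (low modes after Grimme, 1 atm) at ωB97M-V/def2-TZVP//B3LYP-D3(BJ)/def2-SVP in the gas phase. The standard state is the last thing to change. The harmonic value now becomes a barrier that comes to 21.3 kcal/mol above the separated molecules, in free energy (harmonic, 1 M) at ωB97M-V/def2-TZVP//B3LYP-D3(BJ)/def2-SVP in the gas phase. With the low modes after Grimme on that same standard state, you arrive at a barrier that comes to 22.1 kcal/mol above the separated molecules, in free energy (low modes after Grimme, 1 M) at ωB97M-V/def2-TZVP//B3LYP-D3(BJ)/def2-SVP in the gas phase.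

All of these belong to the same saddle point. Where does the step lead?

The step has a reaction energy that comes to -89.9 kcal/mol between the minima at the two ends of the path, in electronic energy at ωB97M-V/def2-TZVP//B3LYP-D3(BJ)/def2-SVP in the gas phase.

The calculation also reports a reaction energy that comes to -83.8 kcal/mol between the minima at the two ends of the path, in electronic energy at B3LYP-D3(BJ)/def2-SVP in the gas phase.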